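The 3-furyl member is `[CH2:4]=[O+:5][O-:2].c1cc([CH:7]=[CH2:6])co1>>c1cc([CH:7]2[CH2:4][O:5][O:2][CH2:6]2)co1`, and the tert-butyl member is `[CH2:4]=[O+:5][O-:2].CC(C)(C)[CH:7]=[CH2:6]>>CC(C)(C)[CH:7]1[CH2:4][O:5][O:2][CH2:6]1`.

The pair shown is made of two reactions of a single class: each time, from left to right as drawn, a 1,3-dipolar cycloaddition of a carbonyl oxide to an alkene.

Same in both: the left-hand side is the carbonyl oxide plus an alkene. The carbonyl oxide is a chain of three atoms, C4, O5 and O2, with a double bond from the methylene end C4 to O5, a formal plus on O5 and a formal minus on O2. The alkene has its double bond between C6, a methylene end, and C7, which bears one hydrogen and the group. The right-hand side is a single molecule with a saturated five-membered ring, two oxygens bonded to each other in it, and no formal charges. Two bonds are new there: C4-C7 forms and O2-C6 forms. C4-O5 drops to a single bond, and C7-C6 drops to a single bond. The drawing has no bond that is gone outright. The one change between the members is the group on C7: a furan ring bonded through one of its carbons in the 3-furyl member, and a quaternary carbon bearing methyl groups in the tert-butyl member. On the left that group sits on an alkene carbon; on the right it sits on the same atom, now a ring carbon bonded to C4 and C6. Either way it is directly on an atom whose bonds change.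

Lower means more negative or less positive, and a lower member is named only where the two differ by more than 1.0 kcal/mol; the reaction energies compared are electronic ones, from the single level B3LYP-D3(BJ)/def2-SVP; both reaction energies are defined alike: the difference between the separate, relaxed molecules of the two sides, with the left-hand side subtracted; reactants and products keep their gas-phase structures, and the solvent model is applied to these in a single-point calculation.

In the gas phase, -64.0 kcal/mol is computed as the reaction energy of the 3-furyl member, -66.7 kcal/mol as that of the tert-butyl member: the tert-butyl member is lower in reaction energy by 2.7 kcal/mol.

Taken in a conductor-like polarizable continuum model of toluene, the reaction energy is -61.6 kcal/mol in the 3-furyl member's case and -64.8 kcal/mol in the tert-butyl member's; the two differ by 3.2 kcal/mol, with the tert-butyl member the lower.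

The difference, the tert-butyl member's reaction energy less the 3-furyl member's, is what a formal exchange would cost or give: the tert-butyl member's reaction forwards together with the 3-furyl member's backwards.

The shifts from the gas phase to the conductor-like model of toluene are +2.4 kcal/mol (the 3-furyl member) and +1.9 kcal/mol (the tert-butyl member): the difference goes from -2.7 kcal/mol to -3.2 kcal/mol, a change of 0.5 kcal/mol.

For this class the count runs over 196 pairs, which draw on 175 reactions: signs aside, the median is 2.3 kcal/mol for a reaction energy's shift and 0.3 kcal/mol for a difference's change, and 0.6 kcal/mol bounds the change in eight pairs out of ten; 136 pairs can be ranked in the gas phase, and in the conductor-like model of toluene the ranking is unchanged in 130, reversed in none and lost, as too close, in 6; this pair is one of the pairs counted for the class.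

For a pair of the class that was not counted, take the difference in the conductor-like model of toluene to be its value in the gas phase: within 0.6 kcal/mol of that value eight times out of ten; of the 136 ranked pairs the ranking survives in 130; for a single reaction energy the median shift is 2.3 kcal/mol: at least twice a difference's 0.3 kcal/mol; the accuracy of the continuum model is not what these counts test.

Carried over unchanged, this pair's difference would be off by 0.5 kcal/mol, within the 0.6 kcal/mol allowed; in the gas phase as in the conductor-like model of toluene, the lower reaction energy belongs to the tert-butyl member.

How often such an estimate holds was counted on some computed cases of the class; for further cases it may hold less often.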